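Which way round does this methoxy diene add to the anhydride, and how high is the barrier on each of the four paths?

Start with the two molecules as drawn. The diene is `CO/[CH:3]=[CH:2]/[CH:5]=[CH2:7]`. Its C3 carries the methoxy group. C3 is double-bonded to C2, C2 is joined by a single bond to C5, and C5 is double-bonded to C7, a bare methylene end. The dienophile is `O=C1C[C:1](=[CH2:4])C(=O)O1`. Its reacting double bond joins C1 to C4 and stands outside the ring. C4 is a bare methylene end. C1 belongs to the five-membered anhydride ring, with a carbonyl carbon on one side and a ring methylene on the other.

Each end of the diene has to bond to one end of the dienophile, and there are two ways to pair them. In the ortho pairing, C7-C4 and C3-C1 form: `CO/[CH:3]=[CH:2]/[CH:5]=[CH2:7].O=C1C[C:1](=[CH2:4])C(=O)O1>>CO[C@@H:3]1[CH:2]=[CH:5][CH2:7][CH2:4][C@@:1]12CC(=O)OC2=O`. Here the methoxy-bearing C3 ends up bonded directly to C1. In the meta pairing, C7-C1 and C3-C4 form: `CO/[CH:3]=[CH:2]/[CH:5]=[CH2:7].O=C1C[C:1](=[CH2:4])C(=O)O1>>CO[C@@H:3]1[CH:2]=[CH:5][CH2:7][C@@:1]2(CC(=O)OC2=O)[CH2:4]1`. Here C4 stands between C3 and C1 in the new ring.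

The other changes are shared. In the ortho pairing C5-C2 rises to a double bond. C7-C5 drops to a single bond, C2-C3 drops to a single bond, and C4-C1 drops to a single bond. The meta pairing treats these bonds the same way. In every path the reacting atoms form a ring of six atoms at the transition state.

Each pairing can run endo or exo, and that gives four named paths. The endo ortho path leads to `CO[C@@H:3]1[CH:2]=[CH:5][CH2:7][CH2:4][C@@:1]12CC(=O)OC2=O` and the exo ortho path to `CO[C@H:3]1[CH:2]=[CH:5][CH2:7][CH2:4][C@@:1]12CC(=O)OC2=O`. The endo meta path leads to `CO[C@@H:3]1[CH:2]=[CH:5][CH2:7][C@@:1]2(CC(=O)OC2=O)[CH2:4]1` and the exo meta path to `CO[C@H:3]1[CH:2]=[CH:5][CH2:7][C@@:1]2(CC(=O)OC2=O)[CH2:4]1`. Within a pairing, the two products as drawn differ in the configuration at C3.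

What would one expect from the structures alone? The forecaster reasoned that the methoxy group would make C7 the most nucleophilic site of the diene. It reasoned that the anhydride carbonyl would make C4 the most electrophilic site of the dienophile. The forecaster argued that the best orbital match should join C7 to C4 and C3 to C1. The meta pairing would force early bonding to the fully substituted C1, and the forecaster expected that both meta paths would lie above both ortho paths. The forecaster thought that endo would beat exo within each pairing, because the anhydride carbonyl could interact with the growing pi system.

Energies are given in electronic energy at ωB97M-V/def2-TZVP//B3LYP-D3(BJ)/def2-SVP in the gas phase, unless something else is named, and a barrier is counted from the separated molecules. As for the four barriers, the blind forecast that the barriers would rise in the order the endo ortho path, the exo ortho path, the endo meta path and the exo meta path holds as far as the calculation tells them apart: in rising order of the barrier in electronic energy above the separated molecules at ωB97M-V/def2-TZVP//B3LYP-D3(BJ)/def2-SVP in the gas phase: the endo ortho path, 11.8 kcal/mol, and the exo ortho path, 12.0 kcal/mol, about the same; the exo meta path, 17.7 kcal/mol, and the endo meta path, 17.9 kcal/mol, about the same.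

Take the two ortho paths on their own: the barrier in electronic energy above the separated molecules at ωB97M-V/def2-TZVP//B3LYP-D3(BJ)/def2-SVP in the gas phase of the endo ortho path and that of the exo ortho path lie 0.2 kcal/mol apart, which counts as about the same. The endo ortho path and the exo ortho path lie too close to name a winner. Now set the endo ortho path against the two meta paths. For the endo pair, the barrier in electronic energy above the separated molecules at ωB97M-V/def2-TZVP//B3LYP-D3(BJ)/def2-SVP in the gas phase of the endo ortho path lies 6.1 kcal/mol below that of the endo meta path. Across the shapes, the barrier in electronic energy above the separated molecules at ωB97M-V/def2-TZVP//B3LYP-D3(BJ)/def2-SVP in the gas phase of the exo meta path lies 5.9 kcal/mol above that of the endo ortho path.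

Now look inside the transition states, and here by bond order is meant the Wiberg bond order in the IAO basis, at B3LYP-D3(BJ)/def2-SVP. In the ortho pairing, C7-C4 has covered 48% of the way to its product bond order at the transition state of the endo ortho path, and C3-C1 has covered 16% of the way to its product bond order. Over both new bonds, the two forming bonds have made 32% of their change in bond order on average. The exo shape of this pairing gives the same kind of picture: C7-C4 has covered 48% of the way to its product bond order at the transition state of the exo ortho path, and C3-C1 has covered 15% of the way to its product bond order. Its mean is next: the two forming bonds have made 31% of their change in bond order on average. Bond by bond, at the transition state of the endo ortho path, C7-C4 is further along than C3-C1, and C7-C4 is further along than C3-C1 at the transition state of the exo ortho path.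

The meta pairing makes a different pair of bonds. On its endo path, C7-C1 has covered 33% of the way to its product bond order at the transition state of the endo meta path, and C3-C4 has covered 44% of the way to its product bond order. Over both, the two forming bonds have made 38% of their change in bond order on average. On its exo path, C7-C1 has covered 31% of the way to its product bond order at the transition state of the exo meta path, and C3-C4 has covered 41% of the way to its product bond order. The mean there is this: the two forming bonds have made 36% of their change in bond order on average.

The four paths can also be set side by side by synchronicity: in rising order of the synchronicity at the transition state: the exo ortho path, 0.48, and the endo ortho path, 0.50, about the same; the endo meta path, 0.86, and the exo meta path, 0.86, about the same. As for position along the path, the transition state is early in all four paths.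

That leaves the products at the end of each path. The endo ortho path comes to a reaction energy on the endo ortho path of -42.4 kcal/mol in electronic energy between the separate, relaxed molecules of the two sides at ωB97M-V/def2-TZVP//B3LYP-D3(BJ)/def2-SVP in the gas phase. The exo ortho path has a reaction energy on the exo ortho path of -44.8 kcal/mol in electronic energy between the separate, relaxed molecules of the two sides at ωB97M-V/def2-TZVP//B3LYP-D3(BJ)/def2-SVP in the gas phase. For the meta pairing, the endo path has a reaction energy on the endo meta path of -41.8 kcal/mol in electronic energy between the separate, relaxed molecules of the two sides at ωB97M-V/def2-TZVP//B3LYP-D3(BJ)/def2-SVP in the gas phase. The exo path of that pairing shows a reaction energy on the exo meta path of -43.2 kcal/mol in electronic energy between the separate, relaxed molecules of the two sides at ωB97M-V/def2-TZVP//B3LYP-D3(BJ)/def2-SVP in the gas phase.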